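The groups on and next to the reacting atoms can be read from the reaction as drawn: `C[CH2:9][OH:8].C[Si](C)(C)C[N:5]=[CH2:6]>>C[CH:9]=[O:8].C[Si](C)(C)C[NH:5][CH3:6]`. The step drawn here, read from left to right, is an uncatalysed transfer of two hydrogens from an alcohol to an imine. The left side holds ethanol and an imine. In ethanol, C9 carries a methyl group, O8, H9 and a second hydrogen, and O8 carries H8. In the imine, C6 is a methylene end, doubly bonded to N5. A methylene group joins N5 to a silicon atom that bears three methyl groups. The right side holds ethanal and an amine. In ethanal, C9 is doubly bonded to O8 and carries a methyl group and one hydrogen. In the amine, N5 bears the former H8, C6 and the trimethylsilylmethyl group, and C6 is now a methyl carbon that holds the former H9. No atom on either side carries a formal charge. H9 passes from C9 to C6: H9-C9 breaks and H9-C6 forms. H8 passes from O8 to N5: O8-H8 breaks and H8-N5 forms. C9-O8 rises to a double bond, and C6-N5 drops to a single bond. The two atoms that give up hydrogen are bonded to each other, and so are the two atoms that receive it. The geometries come from B3LYP-D3(BJ)/def2-SVP and stay the same at both levels; a reaction energy is the difference between the separate, relaxed molecules of the two sides; all energies are electronic energies in the gas phase. The reaction energy of this step is -7.9 kcal/mol at B3LYP-D3(BJ)/def2-SVP, -6.7 kcal/mol at ωB97M-V/def2-TZVP, a shift of +1.2 kcal/mol. For this class (188 counted steps), the shift has a median of +1.7 kcal/mol, eight of ten from +0.2 kcal/mol to +2.8 kcal/mol; among those counted, this step lies inside that span. With a further step of this class in hand, add 1.7 kcal/mol to its reaction energy at B3LYP-D3(BJ)/def2-SVP to estimate the one at ωB97M-V/def2-TZVP, allowing 1.5 kcal/mol (how far that span reaches from its median); it is the shift's spread that the margin measures: how near either level comes to the true value is another matter; in this class the margin exceeds half of the median shift (1.5 kcal/mol against 1.7 kcal/mol): eight of ten counted steps shift the same way, by anything from +0.2 kcal/mol to +2.8 kcal/mol, so the rule gives the direction rather than the size. On this step: -7.9 kcal/mol plus 1.7 kcal/mol gives -6.2 kcal/mol; at ωB97M-V/def2-TZVP the calculation gives -6.7 kcal/mol; the two values lie 0.5 kcal/mol apart, inside the margin; without the median shift the two values lie 1.2 kcal/mol apart.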